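How high is the climb from this open chain to its ring? The step as drawn is `COC(=O)c1ccc([C:6]#[N+:3][N-:1]/[CH:8]=[N:7]/C)cc1>>COC(=O)c1ccc(-[c:6]2[n:7](C)[cH:8][n:1][n:3]2)cc1`.

The step drawn here, read from left to right, is a ring closure of an N-imidoyl nitrile imine to a 4H-1,2,4-triazole.

Start with the drawing. The benzene ring with its ester group sits on C6, and C6 is tied to N3 by a triple bond. The chain runs on through N3, with a formal plus charge, and N1, with a formal minus charge, to C8, which carries one hydrogen. C8 is double-bonded to N7, and N7 bears the methyl group. The product holds a five-membered ring. One bond has to form, C6-N7, and none breaks as drawn. The other chain bonds have to shift as well: C6-N3 drops to a double bond, C8-N7 drops to a single bond, and N1-C8 rises to a double bond.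

Three questions are open. How close are C6 and N7 at the transition state? How far have the bonds shifted there? Does charge move between the two closing atoms on the way up?

By bond order is meant the Wiberg bond order in the IAO basis, by charge the IAO charge, at B3LYP-D3(BJ)/def2-SVP. The optimised saddle point has a single imaginary frequency of 187i cm-1. The closing atoms show a C6-N7 distance of 2.46 Å at the transition state, against a C6-N7 distance of 1.38 Å at the product end of the path. As for the new bond, C6-N7 has made 12% of its change in bond order at the transition state, with a bond order of 0.19 for C6-N7. Around the chain, the calculation has a bond order of 1.19 for N1-C8, a bond order of 2.19 for C6-N3 and a bond order of 1.74 for C8-N7.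

For the charges, C6 goes from 0.09 e on C6 at the reactant end of the path to 0.15 e on C6 at the transition state. N7 goes from -0.34 e on N7 at the reactant end of the path to -0.33 e on N7 at the transition state.

This is an early transition state.

What does the climb cost, and where does the step end? The level is ωB97X-D/def2-SVP//B3LYP-D3(BJ)/def2-SVP in the gas phase, the energies are given in free energy (low modes after Grimme, 1 atm) and a barrier is counted from the reactant at its lowest located minimum, unless something else is named. The calculation puts the ring closure at a barrier of 6.1 kcal/mol in free energy (low modes after Grimme, 1 atm) above the reactant at its lowest located minimum at ωB97X-D/def2-SVP//B3LYP-D3(BJ)/def2-SVP in the gas phase. The step ends with a -56.7 kcal/mol reaction energy in free energy (low modes after Grimme, 1 atm) between the reactant and the product, each at its lowest located minimum at ωB97X-D/def2-SVP//B3LYP-D3(BJ)/def2-SVP in the gas phase.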